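`CC(=O)/[CH:3]=[N+:5](/C)[O-:4].O=[N+]([O-])[CH:8]=[CH2:1]>>CC(=O)[C@H:3]1[N:5](C)[O:4][C@H:8]([N+](=O)[O-])[CH2:1]1`

`CC(=O)/[CH:3]=[N+:5](/C)[O-:4].N#CC[CH:8]=[CH2:1]>>CC(=O)[C@@H:3]1[N:5](C)[O:4][C@@H:8](CC#N)[CH2:1]1`

Each of the two reactions drawn here, read from left to right, is a 1,3-dipolar cycloaddition of a nitrone to an alkene.

The nitro member and the cyanomethyl member share one nitrone. Its carbon C3 bears a hydrogen and an acetyl group and is double-bonded to N5; N5 bears a methyl group and a formal positive charge, and the oxygen O4 bears a formal negative charge. Each partner is a terminal alkene, with an unsubstituted methylene end at C1 and a single substituent at C8. The bond changes are common to the two reactions. Two bonds form, C3-C1 and O4-C8, and no bond breaks as drawn; C3-N5 drops to a single bond, and so does C1-C8. The one group that is changed stands on C8, an atom that gains a bond in the reaction. In the nitro member it is a nitro group, attached to C8 through its nitrogen. In the cyanomethyl member it is a cyanomethyl group, attached to C8 through its methylene carbon, which in turn carries the cyano group. Each product is an isoxazolidine, a saturated ring of five atoms running C3, N5, O4, C8, C1, with the methyl group on N5, the acetyl group on C3 and the changed group on C8; the formal charges of the nitrone are gone.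

The barriers are given in electronic energy, in the gas phase; a barrier means, for both members, the height above the separated molecules; which barrier is the lower is said only for gaps over 1.0 kcal/mol; the geometries come from B3LYP-D3(BJ)/def2-SVP for both levels.

The nitro member comes to a barrier of 3.5 kcal/mol at B3LYP-D3(BJ)/def2-SVP, the cyanomethyl member to one of 7.2 kcal/mol; between the two lies a gap of 3.7 kcal/mol, the nitro member being the lower.

The nitro member's barrier stands at 8.8 kcal/mol and the cyanomethyl member's at 11.8 kcal/mol at ωB97M-V/def2-TZVP; the gap is 3.0 kcal/mol, and the lower barrier is the nitro member's.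

From B3LYP-D3(BJ)/def2-SVP to ωB97M-V/def2-TZVP the nitro member's barrier moves by +5.3 kcal/mol and the cyanomethyl member's by +4.6 kcal/mol; taken as the cyanomethyl member's barrier less the nitro member's, the gap is +3.7 kcal/mol at B3LYP-D3(BJ)/def2-SVP and +3.0 kcal/mol at ωB97M-V/def2-TZVP, a move of 0.7 kcal/mol.

Over 153 counted pairs, made of 197 reactions of this class, 5.3 kcal/mol is the median size of a barrier's move and 0.6 kcal/mol that of a gap's; eight of ten gaps move by 1.2 kcal/mol or less; 94 of the pairs have a gap that is called at B3LYP-D3(BJ)/def2-SVP: at ωB97M-V/def2-TZVP the order is kept in 70 of these, turned round in none and too close to call in 24; this pair is one of those counted.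

Turning to a further pair of the class, carry the gap over from B3LYP-D3(BJ)/def2-SVP to ωB97M-V/def2-TZVP unchanged and allow 1.2 kcal/mol, which covers eight cases of ten; against a gap's 0.6 kcal/mol, a barrier's own median move is 5.3 kcal/mol: twice as much or more; these numbers are on the change of level alone, not on how true either level is.

With 0.7 kcal/mol, the move of this pair's gap lies within the allowance of 1.2 kcal/mol; the pair's order holds: the nitro member has the lower barrier at B3LYP-D3(BJ)/def2-SVP and at ωB97M-V/def2-TZVP.

How often such an estimate holds was counted on some computed cases of the class; for further cases it may hold less often.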